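`C/[CH:9]=[CH:6]/[CH2:2][O:8]/[CH:4]=[CH:3]\N1CCCC1`

Six atoms carry every change in this step: C3, C4, O8, C2, C6 and C9, which at the saddle point form a ring of six atoms in the boat shape. The reactant `C/[CH:9]=[CH:6]/[CH2:2][O:8]/[CH:4]=[CH:3]\N1CCCC1` is an open chain in this region. O8 links the methylene carbon C2 to the vinylic carbon C4; C4 is doubly bonded to C3, which bears the pyrrolidine nitrogen; on the other side of O8, C2 is attached to C6, which is doubly bonded to the methyl-bearing C9. In the product `C[C@@H:9]([CH:6]=[CH2:2])[C@@H:3](N1CCCC1)[CH:4]=[O:8]` the two chain ends are joined. C3-C9 forms and O8-C2 breaks. C4-O8 rises to a double bond, giving the aldehyde, and C2-C6 rises to a double bond, giving the terminal vinyl group. C3-C4 drops to a single bond, and C6-C9 drops to a single bond. Both C3 and C9 become stereocentres in the same step.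

The saddle point and the minima on both sides were optimised at B3LYP-D3(BJ)/def2-SVP; the other levels discussed are single points on those structures. How high is the climb to this boat-shaped saddle point, and what does the step release? How does the answer depend on the level named beside it? As a convention, what follows is electronic energy at B3LYP-D3(BJ)/def2-SVP in the gas phase wherever nothing else is named, with each barrier counted from the reactant at its lowest located minimum. The geometry's own level yields a barrier in electronic energy above the reactant at its lowest located minimum at B3LYP-D3(BJ)/def2-SVP in the gas phase that comes to 23.3 kcal/mol. For the balance between the two sides it returns a reaction energy in electronic energy between the separate, relaxed molecules of the two sides at B3LYP-D3(BJ)/def2-SVP in the gas phase that comes to -10.8 kcal/mol.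

Two sets of single points remain to be considered. The calculation assigns to the same step a barrier in electronic energy above the reactant at its lowest located minimum at PBE0-D3(BJ)/def2-TZVP//B3LYP-D3(BJ)/def2-SVP in the gas phase that comes to 26.0 kcal/mol. As to the difference, set against B3LYP-D3(BJ)/def2-SVP, PBE0-D3(BJ)/def2-TZVP//B3LYP-D3(BJ)/def2-SVP raises the barrier, counted from the reactant at its lowest located minimum, by 2.7 kcal/mol, both in electronic energy in the gas phase. The accompanying value for the two sides is a reaction energy in electronic energy between the separate, relaxed molecules of the two sides at PBE0-D3(BJ)/def2-TZVP//B3LYP-D3(BJ)/def2-SVP in the gas phase that comes to -11.3 kcal/mol.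

What does the remaining set of single points give for the climb and for the balance of the two sides? Here the step has a barrier in electronic energy above the reactant at its lowest located minimum at ωB97M-V/def2-TZVP//B3LYP-D3(BJ)/def2-SVP in the gas phase that comes to 32.9 kcal/mol. With it comes a reaction energy in electronic energy between the separate, relaxed molecules of the two sides at ωB97M-V/def2-TZVP//B3LYP-D3(BJ)/def2-SVP in the gas phase that comes to -14.0 kcal/mol. What this case shows is confined to three levels and one saddle point, and within those limits set against B3LYP-D3(BJ)/def2-SVP, ωB97M-V/def2-TZVP//B3LYP-D3(BJ)/def2-SVP raises the barrier, counted from the reactant at its lowest located minimum, by 9.5 kcal/mol, both in electronic energy in the gas phase.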